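Groups first, reading `CC(C)(C)[C:9]#[N+:7][N-:3]C.[CH:2]#[CH:4]>>CC(C)(C)[c:9]1[n:7][n:3](C)[cH:4][cH:2]1`: a tert-butyl group sits on C9, a methyl group sits on N3, and C2 and C4 carry one hydrogen each and nothing else. As drawn, from left to right, this step is a 1,3-dipolar cycloaddition of a nitrile imine to an alkyne.

The nitrile imine `CC(C)(C)[C:9]#[N+:7][N-:3]C` is an open chain of three heavy atoms, C9, N7 and N3, with C9 triple-bonded to N7 and N7 singly bonded to N3. The formal charges are drawn on the two nitrogens: plus on N7, minus on N3. C9 bears no charge as drawn, and its only other neighbour is the quaternary carbon of the tert-butyl group. The only other neighbour of N3 is its methyl group. The other molecule, `[CH:2]#[CH:4]`, is acetylene, the bare alkyne: C2 and C4 are joined by a triple bond, and the two ends are alike apart from their labels.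

Two bonds must form. C9-C2 joins the carbon end of the chain to one alkyne carbon. N3-C4 joins the nitrogen end to the other alkyne carbon. No bond breaks in the drawing, and no atom leaves. C9-N7 is drawn triple on the left and as a ring bond on the right, and C2-C4 is likewise drawn triple on the left and as a ring bond on the right. What is new in the product `CC(C)(C)[c:9]1[n:7][n:3](C)[cH:4][cH:2]1` is a five-membered ring, with the two nitrogens adjacent and both formal charges gone. C9 keeps the tert-butyl group, N3 keeps the methyl group, and C2 and C4 keep their hydrogens.

Counted from the separated molecules: electronic energies, gas phase, geometries from B3LYP-D3(BJ)/def2-SVP throughout. The barrier of this step: 3.0 kcal/mol at B3LYP-D3(BJ)/def2-SVP; 5.2 kcal/mol at B3LYP-D3(BJ)/def2-TZVP; the move, +2.2 kcal/mol. Eight of ten of the 103 steps of its class computed alike show a move between +2.0 kcal/mol and +3.6 kcal/mol, with a median of +2.5 kcal/mol: this step lies inside that span. A next step of this class computed alike: its barrier at B3LYP-D3(BJ)/def2-SVP plus the class's median, give or take 1.1 kcal/mol, is what to expect at B3LYP-D3(BJ)/def2-TZVP: it held in eight of ten or more of these steps. On this step itself 3.0 kcal/mol with the median added gives 5.5 kcal/mol, 0.3 kcal/mol from the 5.2 kcal/mol at B3LYP-D3(BJ)/def2-TZVP: within that allowance; without the median added the miss is 2.2 kcal/mol; this step is one of the 103 steps counted.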